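Both paths set out from the same two molecules, `[CH:2]#[N+:5][CH2-:6]` and `C[C:3](C1OCCO1)=[CH2:9]`. The three-atom molecule runs from C2, a carbon with one hydrogen that is joined to N5 by a triple bond, through N5, which bears a formal positive charge, to C6, a methylene carbon with a formal negative charge. The alkene has its double bond between C3 and C9. C3 holds a methyl group and a ring substituent, and C9 is a terminal methylene carbon. That substituent is a five-membered ring with two oxygen atoms, and it takes no part in the drawn bond changes. Whichever way the molecules meet, C2 and C6 each bond to one carbon of the alkene, and two new carbon-carbon bonds form in the same step. C3-C9 drops to a single bond on either path. Each product is a five-membered ring with one nitrogen atom and a carbon-nitrogen double bond, and the two products are isomers.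

The fork lies in which end of the chain finds which alkene carbon. On path 2, C2-C3 and C6-C9 form, as drawn in `[CH:2]#[N+:5][CH2-:6].C[C:3](C1OCCO1)=[CH2:9]>>C[C@:3]1(C2OCCO2)[CH:2]=[N:5][CH2:6][CH2:9]1`. This leads to `C[C@:3]1(C2OCCO2)[CH:2]=[N:5][CH2:6][CH2:9]1`, in which C3 is bonded directly to C2, the carbon of the carbon-nitrogen double bond. On path 1 the pairing is swapped: C2-C9 and C6-C3 form, as drawn in `[CH:2]#[N+:5][CH2-:6].C[C:3](C1OCCO1)=[CH2:9]>>C[C@@:3]1(C2OCCO2)[CH2:6][N:5]=[CH:2][CH2:9]1`. Its product is `C[C@:3]1(C2OCCO2)[CH2:9][CH:2]=[N:5][CH2:6]1`, in which C3 is bonded to the methylene carbon C6, and C9 stands between C3 and C2.

For the new bonds, the bond orders are of Wiberg's kind, in the IAO basis, at B3LYP-D3(BJ)/def2-SVP. How far has each of them come at its transition state? How high does each transition state stand above the separated molecules? And in what do the two paths part?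

On path 2, C2-C3 is the bond at the substituted carbon and C6-C9 the bond at the terminal carbon. The calculation finds that C2-C3 has made 22% of its change in bond order at the transition state of path 2, and C6-C9 has made 24% of its change in bond order. On path 1, C6-C3 is the bond at the substituted carbon and C2-C9 the bond at the terminal carbon. Here C6-C3 has made 23% of its change in bond order at the transition state of path 1, and C2-C9 has made 26% of its change in bond order.

Next come the heights of the two saddle points. Unless something else is named, an energy here is an electronic energy at ωB97M-V/def2-TZVP on geometries from B3LYP-D3(BJ)/def2-SVP in the gas phase and a barrier is counted from the separated molecules. For these two structures, the barrier in electronic energy above the separated molecules at ωB97M-V/def2-TZVP//B3LYP-D3(BJ)/def2-SVP in the gas phase on path 1, 7.3 kcal/mol, and that on path 2, 7.7 kcal/mol, are about the same. Set side by side, the barrier in electronic energy above the separated molecules at ωB97M-V/def2-TZVP//B3LYP-D3(BJ)/def2-SVP in the gas phase of path 2 and that of path 1 lie 0.4 kcal/mol apart, which counts as about the same. For the choice at the fork, path 1 and path 2 lie too close to name a winner.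

What, then, of the transition states themselves? The two paths are about the same in the mean share of their change in bond order that the two forming bonds have made and the synchronicity, all at the transition state. Within each path, the question is how the two new bonds stand against each other. On path 2, C6-C9 and C2-C3 are about equally far along at the transition state of path 2. On path 1, C2-C9 and C6-C3 are about equally far along at the transition state of path 1. And where on the way from the separated molecules to the ring do these structures lie? The transition state is early in both paths.

The two products differ in the ring neighbours of C3. Does that difference show in the energy of reaction? The reaction energy in electronic energy between the separate, relaxed molecules of the two sides at ωB97M-V/def2-TZVP//B3LYP-D3(BJ)/def2-SVP in the gas phase on path 1, -77.6 kcal/mol, and that on path 2, -77.1 kcal/mol, are about the same.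

One last pair of heights comes from the method that produced the geometries: the barrier in electronic energy above the separated molecules at B3LYP-D3(BJ)/def2-SVP in the gas phase on path 1, 4.2 kcal/mol, and that on path 2, 4.9 kcal/mol, are about the same.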